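What can be read off the drawings before any energy is asked for? In the enone `[CH2:3]=[C:8](C)[C:6](C)=[O:4]` the methylene end C3 is double-bonded to C8, C8 bears a methyl group and is joined to the carbonyl carbon C6, and C6 bears a second methyl group and the oxygen O4. The partner `[CH:7]1=[CH:1]C1` is a ring of three carbons whose double bond lies between C1 and C7. In the product `C[C:8]1=[C:6](C)[O:4][C@@H:7]2C[C@@H:1]2[CH2:3]1` a ring of six atoms shares C1-C7 with the three-membered ring. C3-C1 forms and O4-C7 forms. C8-C6 rises to a double bond, while C3-C8, C6-O4 and C1-C7 each drop to a single bond. The reacting atoms form a ring of six atoms at the exo saddle point.

How high would one place the climb from the drawings alone? The forecaster reasoned that turning the two trigonal carbons of the small ring into tetrahedral ones should relieve that ring and should bring the barrier under that of an ordinary alkene. The forecaster thought that the two methyl groups would donate somewhat and would get in the way of the approach, so that the barrier should be pushed up again a little. For the reaction energy it expected the usual gain from trading two pi bonds for two sigma bonds, which should be enlarged by the relief of the small ring.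

Before a number means anything, its convention has to be known: the level is ωB97M-V/def2-TZVP//B3LYP-D3(BJ)/def2-SVP in the gas phase and the energies are given in electronic energy, unless something else is named; a barrier is counted from the separated molecules. For this saddle point the calculation finds an 18.8 kcal/mol barrier in electronic energy above the separated molecules at ωB97M-V/def2-TZVP//B3LYP-D3(BJ)/def2-SVP in the gas phase. The blind forecast of 18.0 kcal/mol for the barrier in electronic energy above the separated molecules at ωB97M-V/def2-TZVP//B3LYP-D3(BJ)/def2-SVP in the gas phase lies 0.8 kcal/mol under the calculated value and counts as a hit. What lies on the far side of the saddle point? The product side shows a reaction energy in electronic energy between the separate, relaxed molecules of the two sides at ωB97M-V/def2-TZVP//B3LYP-D3(BJ)/def2-SVP in the gas phase that comes to -51.2 kcal/mol. On that energy, the blind forecast of -48.0 kcal/mol for the reaction energy in electronic energy between the separate, relaxed molecules of the two sides at ωB97M-V/def2-TZVP//B3LYP-D3(BJ)/def2-SVP in the gas phase lies 3.2 kcal/mol over the calculated value.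

From where else can the same climb be counted? The two partners form a complex, and from there the computed value is a 20.4 kcal/mol barrier in electronic energy above the complex of the two partners at ωB97M-V/def2-TZVP//B3LYP-D3(BJ)/def2-SVP in the gas phase.

What does the same set of geometries give at other levels? Side by side, keeping the structures of the saddle point and of the minima on both sides as B3LYP-D3(BJ)/def2-SVP gave them, the barrier in electronic energy above the separated molecules in the gas phase is 11.6 kcal/mol at B3LYP-D3(BJ)/def2-SVP, 15.1 kcal/mol at B3LYP-D3(BJ)/def2-TZVP, 16.2 kcal/mol at ωB97X-D/def2-SVP, 19.4 kcal/mol at ωB97X-D/def2-TZVP and 18.8 kcal/mol at ωB97M-V/def2-TZVP.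

And which shifts come with a surrounding medium? For toluene, going from the gas phase to the SMD (solvation model based on density) continuum model of toluene at B3LYP-D3(BJ)/def2-SVP, in electronic energy, raises the barrier, counted from the separated molecules, by 1.5 kcal/mol. For acetonitrile, going from the gas phase to the SMD (solvation model based on density) continuum model of acetonitrile at B3LYP-D3(BJ)/def2-SVP, in electronic energy, raises the barrier, counted from the separated molecules, by 1.6 kcal/mol.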